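Which bonds form and which are lost when the two molecules of `[CH2:9]=[O+:6][O-:4].c1coc([CH:3]=[CH2:2])c1>>c1coc([C@@H:3]2[CH2:9][O:6][O:4][CH2:2]2)c1` become one? The answer starts at the reacting atoms as drawn: C3 carries a furan ring, joined through the ring carbon beside the ring oxygen, and C2 next to it is a terminal methylene carbon. The step drawn here, read from left to right, is a 1,3-dipolar cycloaddition of a carbonyl oxide to an alkene. One reactant, `[CH2:9]=[O+:6][O-:4]`, is a chain of three atoms: the methylene carbon C9, double-bonded to O6, which bears a formal positive charge, and O4 at the other end, which bears a formal negative charge. The other reactant, `[CH2:2]=[CH:3]c1ccco1`, is a furan ring with a vinyl group, and its C3-C2 double bond is the alkene of the step. Neither C9 nor C2 carries any substituent beyond its two hydrogens, and C3 has one hydrogen besides the furan ring. The product, `c1coc([CH:3]2[CH2:9][O:6][O:4][CH2:2]2)c1`, is a neutral molecule with a five-membered ring holding two neighbouring oxygen atoms. The new bond C9-C3 forms at the carbon bearing the furan ring. The new bond O4-C2 forms at the methylene end of the alkene. C9-O6 drops to a single bond, and C3-C2 drops to a single bond. The formal charges on O6 and O4 are gone in the product, where C3 is drawn with a stereo mark but is not a stereocentre, since only the atom labels tell its two branches in the new ring apart. In this class two molecules become one; geometries, harmonic frequencies and energies are all computed at B3LYP-D3(BJ)/def2-SVP in the gas phase; for both reaction energies the reactant side's energy is taken off the product side's: a difference between the separate, relaxed molecules of the two sides. In electronic energy the reaction energy is -62.3 kcal/mol, with zero-point energy -57.0 kcal/mol: this step's correction comes to +5.3 kcal/mol. Zero-point energy is what vibrations hold even at absolute zero; where two molecules join, part of their translation and rotation turns into new vibrations, which add to the product side's zero-point energy. Over 22,029 computed steps of every class in which two molecules become one (up to 28 non-hydrogen atoms), around a median of +4.5 kcal/mol, four in five of the corrections lie from +3.4 kcal/mol to +5.6 kcal/mol; for a similar step of a class not counted here: add 4.5 kcal/mol to its electronic reaction energy; margin 1.1 kcal/mol. That margin comes from the classes counted, most of them cycloadditions, and holds less often outside them. For the 241 steps counted in this class alone the correction has a median of +5.1 kcal/mol and spans +4.5 kcal/mol to +5.5 kcal/mol in four cases of five; the step told here stands inside that range. With the class known, add 5.1 kcal/mol to a further step's electronic reaction energy to get the one with zero-point energy, with a margin of 0.6 kcal/mol, that range's farthest reach from its median; a margin here is on the correction alone, not on the reaction energy's own accuracy. On this step, by the count of molecules alone, -62.3 kcal/mol plus 4.5 kcal/mol gives -57.8 kcal/mol, 0.8 kcal/mol from the computed -57.0 kcal/mol: inside the count's margin of 1.1 kcal/mol. With the class's median instead, -62.3 kcal/mol plus 5.1 kcal/mol makes -57.2 kcal/mol, 0.2 kcal/mol away from the computed -57.0 kcal/mol, inside the class's margin of 0.6 kcal/mol; of the two the class's rule lands nearer.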